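Start with the groups that sit on the reacting atoms, and read them off the reaction as drawn: `FC(F)(F)c1ccc([N:4]=[N+:2]=[N-:3])cc1.FC(F)(F)[C:6]#[N:8]>>FC(F)(F)c1ccc(-[n:4]2[n:2][n:3][n:8][c:6]2C(F)(F)F)cc1`. What does the left-hand molecule carry? It is a benzene ring with a three-nitrogen chain on one carbon and a trifluoromethyl group on the carbon opposite. Follow that chain outward from the ring, and you meet N4, then N2 with a formal plus charge, then N3 at the end with a formal minus charge. And its partner? You have C6 triple-bonded to N8; C6 bears a trifluoromethyl group of its own, and N8 bears nothing further. The step drawn here, read from left to right, is a 1,3-dipolar cycloaddition of an organic azide to a cyano group.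

Which atom meets which? The two ends of the chain meet the two ends of the cyano group: N4-C6 forms, and N3-N8 forms. N2, the middle atom of the chain, takes no new bond. What do you find on the right-hand side? The product holds a five-membered ring of four nitrogens and one carbon. In it, N4 bears the benzene ring, C6 bears the trifluoromethyl group, and N3 and N8 bear no substituent. C6-N8, drawn triple on the left, is a ring bond on the right.

Geometries from B3LYP-D3(BJ)/def2-SVP; on them electronic energies in the gas phase, barriers from the separated molecules. The barrier of this step: 16.1 kcal/mol at B3LYP-D3(BJ)/def2-SVP; 21.3 kcal/mol at ωB97M-V/def2-TZVP; the move, +5.2 kcal/mol. The moves of 31 steps computed alike in its class have the median +5.5 kcal/mol; eight of ten of those steps lie between +4.8 kcal/mol and +8.6 kcal/mol: this step lies inside that span. For a next step computed alike, put the ωB97M-V/def2-TZVP barrier at the B3LYP-D3(BJ)/def2-SVP barrier plus the class's median, allowance 3.1 kcal/mol: eight of ten or more of the counted steps lay inside. The bare distance between this step's two barriers is 5.2 kcal/mol; once the median is added the distance is 0.3 kcal/mol (the sum: 21.6 kcal/mol): within the allowance. The 31 steps counted include this step.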